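`COC[NH2+:8][BH3-:9].C1CC1[CH:5]=[O:4]`

Start with what the drawings show. The carbonyl carbon C5 of `C1CC1[CH:5]=[O:4]` carries a cyclopropyl group, and that of `COC[CH:5]=[O:4]` carries a methoxymethyl group. The cyclopropyl group is a three-membered carbon ring. In the methoxymethyl group, a methylene stands on C5 and the ether oxygen sits one atom further off. Both aldehydes meet one partner, `COC[NH2+:8][BH3-:9]`, where B9 bears H9 and N8 bears H8.

What happens to these atoms? The reaction of the cyclopropyl member is drawn as `COC[NH2+:8][BH3-:9].C1CC1[CH:5]=[O:4]>>COC[NH:8][BH2:9].C1CC1[CH2:5][OH:4]`. H9-C5 forms and B9-H9 breaks. H8-O4 forms and H8-N8 breaks. The one change in the structure therefore stands on an atom that gains a bond.

What should that change do? The forecaster reasoned that the bent ring bonds of the cyclopropyl group would push electron density into the carbonyl. That should leave C5 less electrophilic, and the barrier of this member should be somewhat raised. The forecaster argued that the ether oxygen of the methoxymethyl group would withdraw electron density and make C5 more electrophilic. It thought that this oxygen could also organise the cyclic transition state through a weak contact with the hydrogen left on N8. The forecaster concluded that the methoxymethyl member would have the lower barrier, and it expected a clear margin between the two.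

Here the level is ωB97M-V/def2-TZVP//B3LYP-D3(BJ)/def2-SVP in the gas phase, energies are told in electronic energy and a barrier is measured from the separated molecules, save where something else is named. The blind forecast that the methoxymethyl member would have the lower barrier holds: the barrier in electronic energy above the separated molecules at ωB97M-V/def2-TZVP//B3LYP-D3(BJ)/def2-SVP in the gas phase for the cyclopropyl member, 8.0 kcal/mol, is higher than that for the methoxymethyl member, 4.6 kcal/mol. As for the width of the gap, the blind forecast of 2.5 kcal/mol for the gap by which the methoxymethyl member would lie below the other, both barriers taken in electronic energy above the separated molecules at ωB97M-V/def2-TZVP//B3LYP-D3(BJ)/def2-SVP in the gas phase, came out 0.9 kcal/mol too small, which counts as a hit. Set side by side in the calculation, the barrier in electronic energy above the separated molecules at ωB97M-V/def2-TZVP//B3LYP-D3(BJ)/def2-SVP in the gas phase of the methoxymethyl member lies 3.4 kcal/mol below that of the cyclopropyl member.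

What does each transition state look like? Bond orders are Wiberg bond orders in the IAO basis and charges are IAO charges, at B3LYP-D3(BJ)/def2-SVP. The group stands on C5, and the bond to ask about now is H9-C5, along with B9-H9, the bond that gives up the same hydrogen. At the transition state of the cyclopropyl member, B9-H9 and H9-C5 are about equally far along, and B9-H9 and H9-C5 are about equally far along at the transition state of the methoxymethyl member.

Then comes the other hydrogen, H8, on its way from nitrogen to oxygen. At the oxygen end, the share of its change in bond order that H8-O4 has made at the transition state of the methoxymethyl member, 25%, is smaller than that at the transition state of the cyclopropyl member, 31%. At the nitrogen end, the share of its change in bond order that H8-N8 has made at the transition state of the methoxymethyl member, 24%, is smaller than that at the transition state of the cyclopropyl member, 31%. Within each member, H8-O4 and H8-N8 are about equally far along at the transition state of the cyclopropyl member, and at the transition state of the methoxymethyl member, H8-O4 and H8-N8 are about equally far along.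

How do the two hydrogens compare inside one member? For the bonds that form, H9-C5 is further along than H8-O4 at the transition state of the cyclopropyl member, and at the transition state of the methoxymethyl member, H8-O4 is less advanced than H9-C5. For the bonds that break, at the transition state of the cyclopropyl member, H8-N8 is less advanced than B9-H9, and at the transition state of the methoxymethyl member, H8-N8 is less advanced than B9-H9.

What remains of the reacting atoms and their bonds? The two members are about the same in the share of its change in bond order that H9-C5 has made, the share of its change in bond order that B9-H9 has made, the charge on H8, the charge on N8, the charge on B9, the charge on H9, the charge on C5 and the charge on O4, all at the transition state.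

Where on the path does the saddle point stand? The transition state is early in both members.

Where does the step end? The products are `BNCOC` with `OCC1CC1` in the one member and with `COCCO` in the other. The reaction energy in electronic energy between the separate, relaxed molecules of the two sides at ωB97M-V/def2-TZVP//B3LYP-D3(BJ)/def2-SVP in the gas phase for the methoxymethyl member, -27.0 kcal/mol, is lower than that for the cyclopropyl member, -20.3 kcal/mol.

And with the energies taken from the method of the geometries themselves? The barrier in electronic energy above the separated molecules at B3LYP-D3(BJ)/def2-SVP in the gas phase for the methoxymethyl member, -2.3 kcal/mol, is lower than that for the cyclopropyl member, 1.6 kcal/mol.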